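`c1(Cl)c([c:3]cc(c1)-n1c(nnc1-c1ccc(C(F)(F)F)cc1)O)OC[CH:9]=[CH2:1]`

How high a barrier stands between C3 and a bond to C9? I write the step down: `c1(Cl)c([c:3]cc(c1)-n1c(nnc1-c1ccc(C(F)(F)F)cc1)O)OC[CH:9]=[CH2:1]>>[CH2:1][C@H:9]1[c:3]2cc(cc(Cl)c2OC1)-n1c(nnc1O)-c1ccc(C(F)(F)F)cc1`. What happens here is an attack of an aryl radical on an allyl group that closes a five-membered ring.

I read the left side. C3 is a ring carbon with an open valence and no hydrogen. Its neighbour on one side carries the oxygen. That oxygen carries a methylene group, and the methylene group carries C9. C9 is double bonded to C1. A chlorine sits on the ring carbon next to the oxygen-bearing carbon.

Now the right side. C3 is bonded to C9, and C1 stands outside the new ring as a methylene end with the open valence. So C9-C3 forms. C1-C9 drops to a single bond. I see no bond break in the drawing.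

I need lengths now. What does the double bond measure on the left? I take C1-C9 at 1.32 Å at the path's start. How long is the forming bond at the transition state, and has C1-C9 stretched there? The computation finds C9-C3 at 2.32 Å at the saddle point, with C1-C9 at 1.34 Å in the transition structure. For the right side, I note C9-C3 of length 1.52 Å at the product end of the path, with a C1-C9 separation of 1.48 Å at the product end.

That settles the geometry, and I turn to the energies. One convention covers them: gas-phase free energy (1 atm, 298 K, Grimme's treatment of low modes) is meant, counted from the reactant-side minimum. The neural network potential OrbMol v2 gave both geometries and energies. Back to my opening question. Between C3 and its new bond stands a 2.8 kcal/mol barrier. Where does the step finish? For the whole step I get a reaction energy that comes to -33.7 kcal/mol from start to end of the path. The path was followed from one initial conformer. The potential approximates ωB97M-V in def2-TZVPD.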